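`C[C:3](Br)=[CH2:4].CC(C)[C:10](=[O:9])[O:2][OH:5]>>C[C@:3]1(Br)[CH2:4][O:5]1.CC(C)[C:10]([OH:9])=[O:2]`

`C[C:3](Br)=[CH2:4].Clc1ccc([C:10](=[O:9])[O:2][OH:5])cc1>>C[C@:3]1(Br)[CH2:4][O:5]1.Clc1ccc([C:10]([OH:9])=[O:2])cc1`

The two reactions shown share their class: either one, taken from left to right as drawn, is an epoxidation of an alkene by a peracid (the Prilezhaev reaction).

The isopropyl member and the 4-chlorophenyl member have the same alkene on the left-hand side: C3 carries bromine and a methyl group and is double-bonded to the methylene carbon C4. Its partner in each member is a peracid, in which C10 bears the carbonyl oxygen O9 and the chain O2, O5, H5. The right-hand side of each member holds an epoxide and a carboxylic acid. The ring of the epoxide has three members. New bonds on the right-hand side are C4-O5, C3-O5 and H5-O9, while O5-H5 and O5-O2 are gone. C4-C3 drops to a single bond. O2-C10 rises to a double bond, and C10-O9 drops to a single bond, so that O2 is the carbonyl oxygen of the acid and O9 its hydroxyl oxygen. The one group that is changed is the group on C10: isopropyl in the isopropyl member, 4-chlorophenyl in the 4-chlorophenyl member. On the left-hand side it sits directly on C10, an atom whose bonds to O2 and O9 change. On the right-hand side it again sits on C10, in the acid, and the epoxide does not contain it. The chlorine stands on the ring position opposite the carbon bonded to C10.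

Either member's reaction energy is a difference between the separate, relaxed molecules of the two sides: right-hand side less left-hand side; a difference of 1.0 kcal/mol or less is too close to call; above that, the lower reaction energy is the more negative or less positive one; the four numbers rest on the structures optimised in the gas phase; the level B3LYP-D3(BJ)/def2-SVP and electronic energy are common to the four reaction energies. In the gas phase the reaction energy of the isopropyl member is -48.2 kcal/mol and that of the 4-chlorophenyl member -49.3 kcal/mol; the difference comes to 1.1 kcal/mol, and the lower value belongs to the 4-chlorophenyl member. The reaction energies in a conductor-like polarizable continuum model of toluene are -49.6 kcal/mol (the isopropyl member) and -50.9 kcal/mol (the 4-chlorophenyl member), so that the 4-chlorophenyl member lies 1.3 kcal/mol lower. Run the 4-chlorophenyl member's reaction forwards and the isopropyl member's backwards, on paper: the energy of that exchange is the 4-chlorophenyl member's reaction energy less the isopropyl member's. On going from the gas phase to the conductor-like model of toluene the reaction energy of the isopropyl member shifts by -1.4 kcal/mol, the one of the 4-chlorophenyl member by -1.6 kcal/mol; with its sign, the difference is -1.1 kcal/mol before and -1.3 kcal/mol after the change, 0.2 kcal/mol apart. In this class, where 570 pairs of 412 reactions are counted, a pair's difference changes by a median of 0.2 kcal/mol, against 1.5 kcal/mol for a reaction energy alone, both as sizes; in eight pairs out of ten the change is 0.5 kcal/mol or less; of 314 pairs with a lower member in the gas phase, that member is still the lower in the conductor-like model of toluene in 302, the other one in none, and the call is too close in 12; that count includes this pair. Looking ahead to the next pair of this class, the difference in the gas phase is kept as the estimate in the conductor-like model of toluene, with 0.5 kcal/mol either way covering eight cases out of ten; of the 314 ranked pairs the ranking survives in 302; for a single reaction energy the median shift is 1.5 kcal/mol, two times the difference's 0.2 kcal/mol or more; whether the continuum model is right in itself, these counts do not say. Held against that rule, this pair's difference changes by 0.2 kcal/mol, within the rule's 0.5 kcal/mol; the ranking is the same both times: the 4-chlorophenyl member lies lower in the gas phase and in the conductor-like model of toluene.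

How often such an estimate holds was counted on some computed cases of the class; for further cases it may hold less often.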